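A: Begin with what the forecaster could see. It had the two drawn structures, the list of bonds that change, the level and the medium. It had no energy, no length and no bond order from the calculation.

B: And the structures themselves?

A: The reactant is `OC1=CNC(O)=CC1`, with labels `O[C:6]1=[CH:3]C[C:1](O)=[CH:8]N1`. It is a six-membered ring with one nitrogen, one methylene group and two carbon-carbon double bonds. C6 and C1 each bear a hydroxy group, while C3 and C8 are methine carbons. The product is `O[C:6]12N[CH:8]1[C:1]1(O)C[CH:3]21`.

B: Which bonds have to change?

A: Across the ring, C6-C8 forms and C1-C3 forms. C6-C3 drops to a single bond, and C1-C8 drops to a single bond as well. The four reacting atoms make a ring of four atoms at the transition state.

B: How did the forecaster get from there to a barrier?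

A: The forecaster reasoned that a thermal suprafacial addition of two alkenes to each other is orbitally forbidden, so that the barrier should lie beyond ordinary pericyclic values. It thought that the hydroxy groups and the nitrogen would make the alkene carbons polar and that this would take something off the barrier. The forecaster argued that the cage of small rings in the product would push the barrier up again and would make the step endothermic.

B: And the look of the transition state?

A: With a product so high in energy, the forecaster expected a transition state that would resemble the product. It expected the two forming bonds to be equally long there, since it mistakenly assumed that a mirror plane through the nitrogen and the methylene carbon would relate them, when in fact no symmetry of the molecule relates these two bonds.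

B: Then geometry before energy. What does the optimised saddle point look like?

A: For the bond between the nitrogen-side carbons it has a C6-C8 distance of 1.53 Å at the transition state. The forecast of 2.10 Å for C6-C8 was 0.57 Å too long.

B: What about the other new bond?

A: There the structure shows a C1-C3 distance of 2.06 Å. On this second distance, the forecast of 2.10 Å for C1-C3 was 0.04 Å too long, which counts as a hit.

B: How do the bond orders stand?

A: A convention is needed for that: charges are IAO charges and bond orders are Wiberg bond orders in the IAO basis, at B3LYP-D3(BJ)/def2-SVP. By that count, C6-C8 has covered 82% of the way to its product bond order at the transition state, and C1-C3 has covered 36% of the way to its product bond order.

B: Is there an average over the pair?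

A: Yes: the two forming bonds have made 59% of their change in bond order on average. Regarding the position of the saddle point along the path, the blind forecast that the transition state would be late does not hold: the transition state is central.

B: Now the height. From where is it counted?

A: As follows: barriers are counted from the minimum at the reactant end of the path; unless something else is named they are given in electronic energy, in the gas phase, at ωB97M-V/def2-TZVP//B3LYP-D3(BJ)/def2-SVP. The climb from `OC1=CNC(O)=CC1` comes out as a 93.0 kcal/mol barrier in electronic energy above the minimum at the reactant end of the path at ωB97M-V/def2-TZVP//B3LYP-D3(BJ)/def2-SVP in the gas phase.

B: So how does that compare?

A: The blind forecast of 75.0 kcal/mol for the barrier in electronic energy above the minimum at the reactant end of the path at ωB97M-V/def2-TZVP//B3LYP-D3(BJ)/def2-SVP in the gas phase was 18.0 kcal/mol too low.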